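Which bonds are new and which are altered on the product side of `[N-:1]=[N+:3]=[O:2].C[Si](C)(C)[C:6]#[CH:5]>>C[Si](C)(C)[c:6]1[n:1][n:3][o:2][cH:5]1`?

On the left, a trimethylsilyl group sits on C6 of the alkyne `[CH:5]#[C:6][Si](C)(C)C` and a hydrogen sits on C5, its terminal carbon; nitrous oxide, `[N-:1]=[N+:3]=[O:2]`, has its formal negative charge on the end atom N1 and its formal positive charge on the central atom N3, with O2 at the other end. The step drawn here, read from left to right, is a 1,3-dipolar cycloaddition of nitrous oxide to an alkyne.

The two molecules on the left are one molecule on the right, `C[Si](C)(C)[c:6]1[cH:5][o:2][n:3][n:1]1`, a neutral five-membered ring of O2, N3, N1, C6 and C5. Two bonds form: O2-C5 joins the oxygen end of nitrous oxide to the terminal alkyne carbon, and N1-C6 joins its nitrogen end to the silyl-bearing carbon. O2-N3, drawn double on the left, drops to a single bond. The triple bond C5-C6 of the alkyne is a ring bond on the right. Both formal charges of nitrous oxide are gone on the product side.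

In this class two molecules become one; the level is B3LYP-D3(BJ)/def2-SVP in the gas phase, for geometries and harmonic frequencies too; for both reaction energies the reactant side's energy is taken off the product side's: a difference between the separate, relaxed molecules of the two sides; 298.15 K, every species an ideal gas at 1 atm; the entropy term means minus the temperature times the entropy of the product side less that of the reactant side, so lost entropy shows as a plus. A correction of +13.5 kcal/mol leads from this step's reaction energy of -39.5 kcal/mol in electronic energy to -26.0 kcal/mol in free energy. Two molecules end as one, so free motion has turned into vibration: the entropy term alone comes to +11.4 kcal/mol; beside the entropy term stands +2.1 kcal/mol of zero-point energy and thermal enthalpy. Whatever the class, over 30,148 computed steps in which two molecules become one, the largest with 28 non-hydrogen atoms, the corrections have their median at +18.1 kcal/mol; +16.0 kcal/mol to +19.8 kcal/mol holds four in five; a step of an unknown class can go by the rule by the count of molecules: add 18.1 kcal/mol to its electronic reaction energy, with a margin of 2.1 kcal/mol. That margin comes from the classes counted, most of them cycloadditions, and does not hold for every class: many steps that join two molecules add only about 15 kcal/mol. Counting this class alone, 119 steps give a median correction of +15.0 kcal/mol, four in five between +14.5 kcal/mol and +16.3 kcal/mol; the step told here stands under that range. To estimate the reaction energy in free energy of a further step of this class, add 15.0 kcal/mol to its electronic reaction energy and allow a margin of 1.3 kcal/mol, that range's farthest reach from its median, which covers at least four in five of the counted steps; a margin here is on the correction alone, not on the reaction energy's own accuracy. Worked on this step, the rule by the count of molecules gives -21.4 kcal/mol; the calculation has -26.0 kcal/mol; the two lie 4.6 kcal/mol apart, outside the count's margin of 2.1 kcal/mol. The class's rule, worked likewise: -39.5 kcal/mol plus 15.0 kcal/mol gives -24.5 kcal/mol, and that lies 1.5 kcal/mol from the computed -26.0 kcal/mol, outside the class's margin of 1.3 kcal/mol; the nearer estimate is the class's.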